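How far along its path does the saddle point of this step lie, and does that go with the other steps of its class?

Let us take this slowly and begin at the reactant end of the path, before any bond has started to change. The step as drawn runs `c1coc([C@@H:3]([CH3:8])[O:4][CH:7]=[O:2])c1>>c1coc([CH:3]=[CH2:8])c1.[O:4]=[CH:7][OH:2]`. The step drawn here, read from left to right, is an ester pyrolysis (syn elimination of an acid from a carboxylic or carbonic ester).

On the left stands one molecule, `[CH3:8][C@@H:3]([O:4][CH:7]=[O:2])c1ccco1`, a formate ester. Its ester oxygen, O4, joins the formyl carbon C7 to the carbon C3. C7 carries a double bond to O2 and one hydrogen, and the ester has no carbon group on C7. C3 carries four different groups: O4, the methyl carbon C8, a furan ring and one hydrogen, so C3 is a stereocentre as drawn. The furan is a five-membered ring of four carbons and one oxygen, and it is joined to C3 through the ring carbon next to that oxygen. C8 bears three hydrogens, and H8 is one of them.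

On the right stand two molecules. The first is `[CH2:8]=[CH:3]c1ccco1`, a furan with a vinyl group. C3 still holds its furan ring and its hydrogen, and C8 is now a methylene end. The second is `[O:4]=[CH:7][OH:2]`, formic acid. C7 still holds its hydrogen, O4 is now the carbonyl oxygen, and O2 is the hydroxyl oxygen carrying the former H8. The two oxygens have traded roles.

Now let us do the bookkeeping, bond by bond. One bond forms: H8-O2. Two bonds break: H8-C8, which takes H8 away from the methyl carbon, and C3-O4, which parts the ester oxygen from the carbon bearing the furan ring. Three further bonds change their order. C8-C3 rises to a double bond, O4-C7 rises to a double bond, and C7-O2 drops to a single bond. At the saddle point the reacting atoms H8, O2, C7, O4, C3 and C8 form a ring of six atoms.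

Energies are electronic, at B3LYP-D3(BJ)/def2-SVP in the gas phase, counted from the minimum at the reactant end of the path; how far a bond has come means the share made of its change in Wiberg bond order between the path's two ends. The barrier comes to 36.8 kcal/mol, the reaction energy to +6.1 kcal/mol. The saddle point in numbers: H8-O2 1.46 Å (bond order 0.26), H8-C8 1.23 Å (bond order 0.58) and C3-O4 2.27 Å (bond order 0.21). On the mean the three forming and breaking bonds have come 50% of their way at the saddle point; the 208 steps of its class computed alike show a median of 53%, eight of ten between 50% and 55%: this step lies at the lower edge of that span, within a point of its end. Cut in two at their median reaction energy, +8.8 kcal/mol, these steps stand so: the less uphill half has its saddle points at a median of 52%, the other half at 53%: within a point of each other: in this class the two halves do not part; this step is of the less uphill half. Three classes computed alike, in the order of their median reaction energies, each with that median and with the median of how far the bonds have come at its saddle points: an oxidation of a sulfide or thiophene at sulfur by a peracid, 78 steps: -41.9 kcal/mol, 26%; a Diels-Alder reaction of a 2-pyrone with an alkyne, 157 steps: -31.9 kcal/mol, 33%; this step's class, 208 steps: +8.8 kcal/mol, 53%. Within 3 points of the median of this step's class: there lie eight of ten or more of its steps, and so much a next step of the class has to allow for. On the same geometries the more reliable ωB97M-V/def2-TZVP gives this step a barrier of 43.9 kcal/mol. At ωB97M-V/def2-TZVP the median reaction energy for the oxidation of a sulfide or thiophene at sulfur by a peracid would be about -52 kcal/mol in place of -41.9 kcal/mol.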